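Picture yourself handed only the drawing of `C[C:7](=[CH2:9])[CH2:4][CH:8](O)[OH:3]` and asked what happens next. The forecaster thought at once of a ring of six reacting atoms passing a hydrogen around. Let us follow that thought, and then look at what the calculation gives.

What do the structures themselves tell you? The reactant carries two hydroxyl groups on C8, and C8 is joined through the methylene C4 to C7, which bears a methyl group and a double bond to C9. The products are `[O:3]=[CH:8]O` and `[CH2:4]=[C:7](C)[CH3:9]`. For that to come about, O3-H3 breaks. The bond C9-H3 forms. The bond C8-C4 breaks, and the molecule falls into two parts. In the drawings C8-O3 rises to a double bond, C4-C7 rises to a double bond, and C7-C9 drops to a single bond. Count the atoms involved: H3, O3, C8, C4, C7 and C9 make the ring of six.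

How high would the climb be? The forecaster reasoned from two features. It reasoned that the second hydroxyl group on C8 would stabilise the new carbonyl group through the neighbouring oxygen lone pair, and that this should pull down the product side and with it the transition state. It thought as well that the methyl group on C7 would steady whatever positive character might build there. The forecaster concluded that the barrier should lie below what it took as usual for unactivated fragmentations of this kind.

Where would the hydrogen be? The forecaster pictured the bond from oxygen to H3 as stretched beyond its resting length, while it expected the new bond from C9 to H3 to be still long. The forecaster argued that a reaction favourable in the forward direction should not have a late transition state. It judged the hydrogen transfer to be roughly midway, so it expected an overall central position.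

Now to the calculation, geometry before energy. The reactant end of the path shows an O3-H3 distance of 0.97 Å at the reactant end of the path and a C8-C4 distance of 1.54 Å. At the saddle point the calculation gives lengths of 1.28 Å for C9-H3 and 1.37 Å for O3-H3 and 1.87 Å for C8-C4 at the transition state. H3 ends up with a C9-H3 distance of 1.10 Å at the product end of the path.

How far has each bond come by then? A convention is needed here: bond orders are Wiberg bond orders in the IAO basis and charges are IAO charges, at B3LYP-D3(BJ)/def2-SVP. By that count, C9-H3 stands at 56% of its change in bond order at the transition state, and O3-H3 stands at 61% of its change in bond order. For the carbon-carbon bond, C8-C4 stands at 41% of its change in bond order. Over the whole set, on average the three forming and breaking bonds stand at 53% of their change in bond order. As for the course of the path, along the path the bonds change in one stage.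

And the energy? Another convention: barriers are counted from the minimum at the reactant end of the path; unless something else is named they are given in electronic energy, in the gas phase, at ωB97M-V/def2-TZVP//B3LYP-D3(BJ)/def2-SVP. The calculation gives a 38.5 kcal/mol barrier in electronic energy above the minimum at the reactant end of the path at ωB97M-V/def2-TZVP//B3LYP-D3(BJ)/def2-SVP in the gas phase. Across the whole step it gives a reaction energy of -2.3 kcal/mol in electronic energy between the minima at the two ends of the path at ωB97M-V/def2-TZVP//B3LYP-D3(BJ)/def2-SVP in the gas phase.

You can now go through the items one at a time. On the barrier: the blind forecast of 40.0 kcal/mol for the barrier in electronic energy above the minimum at the reactant end of the path at ωB97M-V/def2-TZVP//B3LYP-D3(BJ)/def2-SVP in the gas phase came out 1.5 kcal/mol too high, which counts as a hit. On the position of the saddle point: the blind forecast that the transition state would be central holds: the saddle point is central. On the new bond to carbon: the blind forecast of 1.50 Å for C9-H3 at the transition state came out 0.22 Å too long. On the bond to oxygen: the forecast of 1.18 Å for O3-H3 came out 0.19 Å too short.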